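What happens in this step, which atoms take part, and how high is its barrier?

Start with the ring of atoms in which the bonds change, and read it from the reaction as drawn: `CS[C:2](=[S:7])[O:6][C@H:9](C(C)(C)C)[CH2:1][N+](=O)[O-]>>CS[C:2]([SH:7])=[O:6].CC(C)(C)/[CH:9]=[CH:1]/[N+](=O)[O-]`. The step drawn here, read from left to right, is a Chugaev elimination. At the saddle point the reacting atoms form a ring of six atoms, running S7, C2, O6, C9, C1, H1 and back to S7.

Now go through the reactant, `CS[C:2](=[S:7])[O:6][C@@H:9]([CH2:1][N+](=O)[O-])C(C)(C)C`, one part at a time. C2 is the carbon of a dithiocarbonate ester: it carries a methylthio group, a double bond to S7 and a single bond to O6. O6 links C2 to C9. C9 is a stereocentre as drawn, and it carries one hydrogen, a tert-butyl group, O6 and C1. C1 is a methylene carbon: it carries the nitro group, drawn with a positive nitrogen and a negative oxygen, and two hydrogens, one of which is H1.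

Next, take the bonds that change, beginning with those that are lost. H1-C1 breaks, and C9-O6 breaks. One new bond appears: H1-S7 forms, as S7 takes H1 from C1. The other three bonds change their order. C1-C9 rises to a double bond, O6-C2 rises to a double bond, and C2-S7 drops to a single bond. The methylthio group stays on C2, the tert-butyl group on C9 and the nitro group on C1.

The single reactant gives two products. In `CS[C:2](=[O:6])[SH:7]`, S7 now bears the former H1 as a thiol group and O6 is a carbonyl oxygen. In `CC(C)(C)/[CH:9]=[CH:1]/[N+](=O)[O-]`, the new alkene is drawn trans, and C9 has lost its stereocentre.

Both barriers count from the reactant at its lowest located minimum, at B3LYP-D3(BJ)/def2-SVP, with geometries and harmonic frequencies of that level, as an ideal gas at 298.15 K and 1 atm; in this class one molecule passes through the saddle point. From electronic to Gibbs free energy a barrier adds three changes: zero-point energy, thermal enthalpy, and entropy times minus the temperature. 33.0 kcal/mol in electronic energy, 26.8 kcal/mol in free energy: a correction of -6.2 kcal/mol. By itself the entropy term is -1.0 kcal/mol: on one molecule's way to the saddle point, translation and nearly all rotation stay as they were. 109 reactions of the class are counted: their median correction is -4.8 kcal/mol, and four of five run from -5.9 kcal/mol to -3.2 kcal/mol; here it lies under that range. Taking 4.8 kcal/mol off the electronic barrier of each of these reactions gave the one in free energy to within 1.6 kcal/mol in at least four cases in five: the margin to keep. Here: 28.2 kcal/mol with the median correction, 26.8 kcal/mol by the calculation: 1.4 kcal/mol apart, inside the margin; the margin is the longer of that range's two sides from the median, so a reaction beyond the end nearer the median can still lie inside it.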